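In the nitrone `[CH2:9]=[N+:8]([O-:4])CC(=O)OC` the reacting carbon C9 is a methylene end that carries only hydrogens. Its neighbour N8 bears the oxide oxygen O4 and a methylene group that leads on to a methyl ester. The other molecule, `[CH:2]1=[CH:6]C1`, is a ring of three carbons whose double bond joins C6 and C2.

Which bonds must change? C9-C6 forms and O4-C2 forms, so a ring of five atoms closes beside the three-membered ring, as drawn in `COC(=O)CN1C[C@H]2C[C@H]2O1`. The reacting atoms make a ring of five atoms at the transition state, and the approach is endo.

How high should the climb be? The forecaster reasoned that the ester stands too remote from the dipole to change its behaviour. It reasoned that the small ring's double bond is already bent toward its shape in the product, so that the cost of reaching the saddle point should be mostly prepaid. It expected the barrier to lie well below that of an ordinary alkene, and it expected extra energy to be set free as the two ring carbons become tetrahedral.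

Now the convention: barriers are counted from the separated molecules; unless something else is named they are given in electronic energy, in the gas phase, at ωB97M-V/def2-TZVP//B3LYP-D3(BJ)/def2-SVP. For this saddle point the calculation finds a barrier of 5.1 kcal/mol in electronic energy above the separated molecules at ωB97M-V/def2-TZVP//B3LYP-D3(BJ)/def2-SVP in the gas phase. On the height of the climb, the blind forecast of 9.0 kcal/mol for the barrier in electronic energy above the separated molecules at ωB97M-V/def2-TZVP//B3LYP-D3(BJ)/def2-SVP in the gas phase came out 3.9 kcal/mol too high. The two sides of the reaction are separated by a reaction energy of -61.6 kcal/mol in electronic energy between the separate, relaxed molecules of the two sides at ωB97M-V/def2-TZVP//B3LYP-D3(BJ)/def2-SVP in the gas phase. The blind forecast of -55.0 kcal/mol for the reaction energy in electronic energy between the separate, relaxed molecules of the two sides at ωB97M-V/def2-TZVP//B3LYP-D3(BJ)/def2-SVP in the gas phase came out 6.6 kcal/mol too high.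

What does the kind of energy do to the figure? As a start, going from electronic energy to electronic energy with zero-point energy at B3LYP-D3(BJ)/def2-SVP in the gas phase raises the barrier, counted from the separated molecules, by 1.3 kcal/mol. One kind further, going from electronic energy to enthalpy at B3LYP-D3(BJ)/def2-SVP in the gas phase moves the barrier, counted from the separated molecules, by 0.6 kcal/mol, which counts as about the same. With the entropy included, going from electronic energy to free energy (harmonic, 1 atm) at B3LYP-D3(BJ)/def2-SVP in the gas phase raises the barrier, counted from the separated molecules, by 12.9 kcal/mol.

How are the soft vibrations handled? After Grimme, each vibration's entropy lies between that of a harmonic oscillator and that of a free rotor, closer to the rotor the softer the vibration, while zero-point energy and enthalpy stay harmonic. With this treatment, going from electronic energy to free energy (low modes after Grimme, 1 atm) at B3LYP-D3(BJ)/def2-SVP in the gas phase raises the barrier, counted from the separated molecules, by 13.4 kcal/mol. Changing the standard state as well leads to a barrier of 16.6 kcal/mol in free energy (low modes after Grimme, 1 M) above the separated molecules at ωB97M-V/def2-TZVP//B3LYP-D3(BJ)/def2-SVP in the gas phase.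

From where else can one count? The two molecules form a complex on the way to the saddle point, and from it the climb comes out as a barrier of 8.9 kcal/mol in electronic energy above the complex of the two partners at ωB97M-V/def2-TZVP//B3LYP-D3(BJ)/def2-SVP in the gas phase. At the level of the geometry, counted from the complex of the two partners the barrier in electronic energy at B3LYP-D3(BJ)/def2-SVP in the gas phase is 5.3 kcal/mol higher than counted from the separated molecules. One caution: in a basis of this size each partner borrows the other's basis functions once the two are close, which lowers the complex and the transition state by a few kcal/mol against the separated molecules (basis-set superposition).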